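`CC[C@@H:1](C(C)(C)C)[C:6](=O)[CH:5]=[N+:2]=[N-:4]`

An ethyl group, a tert-butyl group and one hydrogen sit on C1 in the reaction as drawn, `CC[C@@H:1](C(C)(C)C)[C:6](=O)[CH:5]=[N+:2]=[N-:4]>>CC[C@@H:1](C(C)(C)C)[CH:5]=[C:6]=O.[N:2]#[N:4]`. As drawn, from left to right, this step is a Wolff rearrangement.

The reactant is a diazo ketone. C1 is a stereocentre, and its fourth bond runs to C6, the ketone carbon. C6 carries the oxygen as a double bond and is joined on its other side to C5. C5 bears one hydrogen and the diazo group: N2 is the nitrogen bonded to C5, and N4 is the end nitrogen. As drawn, N2 has a formal plus charge and N4 a formal minus charge, so the molecule as a whole is neutral. The ethyl and tert-butyl groups are attached at C1, and none of the bonds inside them changes. The hydrogen on C5 and the oxygen on C6 also stay where they are.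

The drawing has one molecule on the left and two on the right. Three bonds are involved in the change of connections. C1-C6 breaks and C1-C5 forms, which gives C1, with its ethyl group, tert-butyl group and hydrogen, C5 as its new neighbour in place of C6. C5-N2 breaks, and the two nitrogens go off as a separate molecule, with N2-N4 drawn as a double bond on the left and a triple bond on the right. C6-C5 rises to a double bond.

The organic product is a ketene: C5 now bears C1 and its hydrogen, and C6 bears two double bonds, one to C5 and one to the oxygen. The stereo mark at C1 is written the same on both sides, with C5 taking the place of C6.

Both barriers count from the reactant at its lowest located minimum, at B3LYP-D3(BJ)/def2-SVP, with geometries and harmonic frequencies of that level, as an ideal gas at 298.15 K and 1 atm; in this class one molecule passes through the saddle point. From electronic to Gibbs free energy a barrier adds three changes: zero-point energy, thermal enthalpy, and entropy times minus the temperature. A correction of -4.9 kcal/mol leads from 42.6 kcal/mol in electronic energy to 37.7 kcal/mol in free energy. The entropy term alone comes to -1.9 kcal/mol: a single molecule keeps its translation and nearly all its rotation on the way to the saddle point. Four in five of 104 counted reactions of the class show a correction from -5.6 kcal/mol to -3.6 kcal/mol, median -4.9 kcal/mol; here it lies inside that range. What to try on a further reaction of the class: take off 4.9 kcal/mol, allow a margin of 1.3 kcal/mol; at least four cases in five stayed inside that. 42.6 kcal/mol less 4.9 kcal/mol leaves 37.7 kcal/mol; computed: 37.7 kcal/mol; the gap, 0.0 kcal/mol, lies inside the margin.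

How often such an estimate holds was counted on some computed cases of the class; for further cases it may hold less often.

On the same geometries the more reliable ωB97M-V/def2-TZVP gives this step an electronic barrier of 32.8 kcal/mol.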